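Reading the groups off the drawing: in `Fc1ccc(-[n:4]2[n:5][n:6][c:8](-c3ccccc3)[n:1]2)cc1>>Fc1ccc([N-:4][N+:1]#[C:8]c2ccccc2)cc1.[N:5]#[N:6]`, a phenyl group sits on C8, and a fluorophenyl group, with its fluorine para to the attachment point, sits on N4. The step drawn here, read from left to right, is a loss of dinitrogen from a 2,5-disubstituted tetrazole to a nitrile imine. The ring of the reactant has five members, four nitrogens and one carbon. Going round it from the nitrogen with the fluorophenyl group: N4, N5, N6, C8, N1, then back to N4. N5, N6 and N1 carry no substituent, and no ring atom carries a hydrogen. C8 stands between N6 and N1, and N4 stands between N5 and N1, so the two substituted ring atoms are both neighbours of N1. N5 and N6 are the adjacent pair with nothing attached, and they are the atoms that depart.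

Two bonds break: C8-N6 and N4-N5. No new bond between two separate atoms appears in the drawing, and no hydrogen changes place. The aromatic rings on C8 and N4 have no bond on the list of changes, and the link between N4 and N1 is there on both sides. What is new is this: N5-N6 is drawn as a triple bond in `N#N`, and C8-N1 is drawn as a triple bond in the open chain `Fc1ccc([N-:4][N+:1]#[C:8]c2ccccc2)cc1`. In that chain C8 bears the phenyl group and N1, N1 bears a formal positive charge, and N4 bears the fluorophenyl group and a formal negative charge, so the chain is neutral overall. One molecule goes in, and two come out.

In this class one molecule passes through the saddle point; level, geometries and harmonic frequencies: B3LYP-D3(BJ)/def2-SVP, gas phase; both barriers count from the reactant at its lowest located minimum. The energy that vibrations keep at absolute zero, the zero-point energy, differs between starting point and saddle point: that difference is added. 38.5 kcal/mol in electronic energy, 34.8 kcal/mol with zero-point energy: a correction of -3.7 kcal/mol. 197 reactions of the class are counted: their median correction is -3.7 kcal/mol, and four of five run from -3.9 kcal/mol to -3.6 kcal/mol. What to try on a further reaction of the class: take off 3.7 kcal/mol, allow a margin of 0.2 kcal/mol; at least four cases in five stayed inside that. 38.5 kcal/mol less 3.7 kcal/mol leaves 34.8 kcal/mol; computed: 34.8 kcal/mol; the gap, 0.0 kcal/mol, lies inside the margin.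

How often such an estimate holds was counted on some computed cases of the class; for further cases it may hold less often.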